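`C[C:2]1=[CH:6][CH:5]=[CH:3]C1.N#C[C:1]#[C:8]C#N`

The ring in which the bonds change has six reacting atoms at the saddle point, going round C2, C6, C5, C3, C8 and C1, and this is the step they belong to: `C[C:2]1=[CH:6][CH:5]=[CH:3]C1.N#C[C:1]#[C:8]C#N>>C[C@@:2]12C[C@@H:3]([CH:5]=[CH:6]1)[C:8](C#N)=[C:1]2C#N`. The step drawn here, read from left to right, is a Diels-Alder reaction with an alkyne as the dienophile.

The diene is `C[C:2]1=[CH:6][CH:5]=[CH:3]C1`, a methylcyclopentadiene. As drawn it is a carbon ring of five atoms: C2, C6, C5, C3 and one methylene carbon that carries no label. Its double bonds are C2-C6 and C5-C3, and C6-C5 is the single bond between them. The methyl group stands on C2, one end of the diene. C3, the other end, carries a hydrogen, and C6 and C5 carry one hydrogen each. The methylene carbon is bonded to both C2 and C3, so the two diene ends are linked through that one atom.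

The alkyne is `N#C[C:1]#[C:8]C#N`, dicyanoacetylene. C1 and C8 are joined by the triple bond, and each of them bears a cyano group. The molecule has no hydrogen at all.

Two new bonds form, C2-C1 and C3-C8, each joining a diene end to an alkyne carbon. C2-C6 drops to a single bond, C5-C3 drops to a single bond, and C6-C5 rises to a double bond. C1-C8 drops from a triple to a double bond.

What is new in the product `C[C@:2]12[CH:6]=[CH:5][C@H:3](C1)[C:8](C#N)=[C:1]2C#N` is a bicyclic skeleton, a norbornadiene: the methylene carbon now bridges C2 and C3, the two bridgehead atoms. One bridgehead bears the methyl group, the other a hydrogen, and the new alkene carbons C1 and C8 each keep their cyano group.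

Counted from the separated molecules; in this class two molecules meet at the saddle point; all at B3LYP-D3(BJ)/def2-SVP in the gas phase, the geometries and harmonic frequencies too. Added here is the change in zero-point energy, the energy that a molecule's vibrations keep even at absolute zero. The barrier goes from 4.4 kcal/mol in electronic energy to 5.6 kcal/mol with zero-point energy: by +1.2 kcal/mol. Over 78 counted reactions of the class: a median of +1.0 kcal/mol, +0.6 kcal/mol to +1.2 kcal/mol for four in five. What to try on a further reaction of the class: add 1.0 kcal/mol, allow a margin of 0.4 kcal/mol; at least four cases in five stayed inside that. 4.4 kcal/mol plus 1.0 kcal/mol makes 5.4 kcal/mol; computed: 5.6 kcal/mol; the gap, 0.2 kcal/mol, lies inside the margin.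

How often such an estimate holds was counted on some computed cases of the class; for further cases it may hold less often.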